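In `C[c:8]1[cH:5]o[c:4](N)[c:3]1C>>C[C:8]1=[C:3](C)[C:4]2(N)O[CH:5]21` the bond to be made is C4-C5, and the bonds whose order has to change are C4-C3, C3-C8 and C8-C5. Sorted by what happens to the bonds, this step stands with steps that start from one molecule, from a public data set, recomputed alike, in which likewise a carbon-carbon bond forms, an aromatic carbon-carbon bond becomes a double bond, two aromatic carbon-carbon bonds become single bonds and two aromatic carbon-oxygen bonds become single bonds. Of a structure only the changing bonds, and which of them have an atom in common, decide on membership; 10 non-hydrogen atoms is the largest member's size.

What is the starting molecule? It is a furan: a five-membered ring of one oxygen and the carbons C3, C4, C5 and C8. The oxygen stands between C4 and C5, C3 is bonded to C4, and C8 is bonded to C5. C4 bears an amino group, C5 a hydrogen, and C3 and C8 a methyl group each.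

Which atoms have to meet? C4 and C5, the two ring carbons bonded to the oxygen. On the other side of the ring, C3 and C8 stand between them.

What becomes of the remaining ring bonds? C4-C3 drops to a single bond, C3-C8 rises to a double bond, and C8-C5 drops to a single bond.

What is new in the product? The new bond closes two rings that share it: a three-membered ring of C4, C5 and the oxygen, and a four-membered ring of C3, C4, C5 and C8. C4 now bears the amino group, the oxygen, C3 and C5; C5 bears the hydrogen, the oxygen, C4 and C8.

The geometries come from B3LYP-D3(BJ)/def2-SVP; the barriers, electronic energies in the gas phase, count from the minimum at the reactant end of the path.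

The barrier of this step: 87.6 kcal/mol at B3LYP-D3(BJ)/def2-SVP; 85.2 kcal/mol at ωB97M-V/def2-TZVP; the move, -2.4 kcal/mol. Of its class 61 steps are computed alike: for them that move has a median of -2.3 kcal/mol, and eight of ten lie between -3.2 kcal/mol and -1.2 kcal/mol: this step lies inside that span. The barrier at ωB97M-V/def2-TZVP of a next step computed alike is estimated by its barrier at B3LYP-D3(BJ)/def2-SVP with the class's median added, give or take 1.1 kcal/mol: eight of ten or more of the counted steps lay inside. If nothing is added, this step's barrier at B3LYP-D3(BJ)/def2-SVP is 2.4 kcal/mol off the one at ωB97M-V/def2-TZVP; adding the median gives 85.3 kcal/mol and leaves 0.1 kcal/mol: within the allowance. This step belongs to the 61 steps counted.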